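The bonds to make and break are read off `Fc1ccc(-c2cccc([C:2]3=[CH:6][C:7](=[O:10])[C:9](=[O:4])[O:8]3)c2)cc1>>Fc1ccc(-c2cccc([C:2]([CH:6]=[C:7]=[O:10])=[O:8])c2)cc1.[C-:9]#[O+:4]`: O8-C9 and C9-C7 break, and no new pair of atoms is joined. As drawn, from left to right, this step is a loss of carbon monoxide from a furan-2,3-dione to an alpha-oxoketene.

What is the reactant? It holds a five-membered ring of four carbons and one oxygen. The ring runs O8, C2, C6, C7, C9, and C9 is bonded back to O8. C2 and C6 share the carbon-carbon double bond of the ring, and C6 carries one hydrogen. C7 carries the ketone oxygen O10, and C9 carries the carbonyl oxygen O4.

What sits on C2? A benzene ring stands there, and at its meta position it bears a second benzene ring, with fluorine para to the link between the two rings.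

What stands on the product side? There are two molecules. One is an open chain in which C2 is a ketone carbon with O8 as its carbonyl oxygen. C6, with its hydrogen, links C2 to C7, and C7 is the ketene carbon, doubly bonded to C6 and to O10. The other molecule is carbon monoxide, made of C9 and O4.

Which neighbouring bonds differ in the drawing? O8-C2 rises to a double bond. C7-C6 rises to a double bond. C6-C2 drops to a single bond. C9-O4 rises to a triple bond.

How many neighbours do the two carbons of the broken bonds have on each side? C9 has three in the reactant, C7, O8 and O4, and one in the product. C7 has three in the reactant, C6, C9 and O10, and two in the product.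

Electronic energies in the gas phase are used throughout; both levels are run on one set of geometries, from B3LYP-D3(BJ)/def2-SVP; each reaction energy is taken between the separate, relaxed molecules of the two sides. For this step the calculation gives a reaction energy of 22.3 kcal/mol at B3LYP-D3(BJ)/def2-SVP and of 15.9 kcal/mol at B3LYP-D3(BJ)/def2-TZVP: the reaction energy shifts by -6.4 kcal/mol. Within the class, over 350 counted steps, shifts run from -7.7 kcal/mol to -6.1 kcal/mol in eight cases of ten, with a median of -6.6 kcal/mol; this step, one of those counted, lies inside that span. On a further step of the class, take 6.6 kcal/mol off the value at B3LYP-D3(BJ)/def2-SVP, and the result estimates its reaction energy at B3LYP-D3(BJ)/def2-TZVP, give or take 1.1 kcal/mol, as far as that span reaches from the median; the margin is on the shift between the two levels alone, not on how accurate either level is. For this step the rule yields 22.3 kcal/mol less 6.6 kcal/mol, that is 15.7 kcal/mol, where B3LYP-D3(BJ)/def2-TZVP gives 15.9 kcal/mol; 0.2 kcal/mol apart, inside the margin.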